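I begin with what is drawn. `COC[C:5](COC)=[C:1]=O.CO[C:4]#[CH:9]>>COC[C:5]1(COC)[C:1](=O)[CH:9]=[C:4]1OC` On the left, C5 carries two methoxymethyl groups and is doubly bonded to C1, and C1 carries the carbonyl oxygen. In the partner, C4 carries a methoxy group, C9 carries a hydrogen, and C9-C4 is drawn as a triple bond. On the right, C5-C4 and C1-C9 are new bonds. C5-C1 drops to a single bond, and C9-C4 is drawn as a double bond. C5, C1, C9 and C4 make a four-membered ring in the product, with both methoxymethyl groups still on C5 and the methoxy group still on C4.

The step drawn here, read from left to right, is a [2+2] cycloaddition of a ketene with an alkyne to a cyclobutenone.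

Now I fix what I am working with. The saddle point and the minima on both sides were optimised at B3LYP-D3(BJ)/def2-SVP. Every other level I take up is a single point on those geometries. That leaves me three questions. How high is the barrier at the level of the geometry? How much energy does the whole step release there? How far do these two numbers differ from level to level?

I start with the level of the geometry. What follows is electronic energy at B3LYP-D3(BJ)/def2-SVP in the gas phase, with each barrier counted from the separated molecules, wherever nothing else is named. The calculation gives a 12.1 kcal/mol barrier at B3LYP-D3(BJ)/def2-SVP in the gas phase, in electronic energy, above the separated molecules. The whole step comes with a reaction energy of -60.8 kcal/mol at B3LYP-D3(BJ)/def2-SVP in the gas phase, in electronic energy, between the separate, relaxed molecules of the two sides. Those two numbers are my reference.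

I take one functional at a time, and M06-2X comes next. What does M06-2X/6-311+G(d,p) give? On those geometries I get a 19.5 kcal/mol barrier at M06-2X/6-311+G(d,p)//B3LYP-D3(BJ)/def2-SVP in the gas phase, in electronic energy, above the separated molecules. With B3LYP-D3(BJ)/def2-SVP as the reference, M06-2X/6-311+G(d,p)//B3LYP-D3(BJ)/def2-SVP gives a barrier, counted from the separated molecules, that is 7.4 kcal/mol higher, in electronic energy in the gas phase. For the whole step I note a reaction energy of -55.2 kcal/mol at M06-2X/6-311+G(d,p)//B3LYP-D3(BJ)/def2-SVP in the gas phase, in electronic energy, between the separate, relaxed molecules of the two sides.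

I keep M06-2X and change the basis set. What does M06-2X/def2-TZVP give? The barrier comes out as a 21.2 kcal/mol barrier at M06-2X/def2-TZVP//B3LYP-D3(BJ)/def2-SVP in the gas phase, in electronic energy, above the separated molecules. With B3LYP-D3(BJ)/def2-SVP as the reference, M06-2X/def2-TZVP//B3LYP-D3(BJ)/def2-SVP gives a barrier, counted from the separated molecules, that is 9.1 kcal/mol higher, in electronic energy in the gas phase. The whole step carries a reaction energy of -53.2 kcal/mol at M06-2X/def2-TZVP//B3LYP-D3(BJ)/def2-SVP in the gas phase, in electronic energy, between the separate, relaxed molecules of the two sides.

Now ωB97X-D, with three basis sets to go through. I open with ωB97X-D/def2-SVP. On the same geometries I get a 15.9 kcal/mol barrier at ωB97X-D/def2-SVP//B3LYP-D3(BJ)/def2-SVP in the gas phase, in electronic energy, above the separated molecules. With B3LYP-D3(BJ)/def2-SVP as the reference, ωB97X-D/def2-SVP//B3LYP-D3(BJ)/def2-SVP gives a barrier, counted from the separated molecules, that is 3.8 kcal/mol higher, in electronic energy in the gas phase. For the whole step I note a reaction energy of -66.7 kcal/mol at ωB97X-D/def2-SVP//B3LYP-D3(BJ)/def2-SVP in the gas phase, in electronic energy, between the separate, relaxed molecules of the two sides.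

Then ωB97X-D/6-311+G(d,p). The barrier comes out as a 17.6 kcal/mol barrier at ωB97X-D/6-311+G(d,p)//B3LYP-D3(BJ)/def2-SVP in the gas phase, in electronic energy, above the separated molecules. With B3LYP-D3(BJ)/def2-SVP as the reference, ωB97X-D/6-311+G(d,p)//B3LYP-D3(BJ)/def2-SVP gives a barrier, counted from the separated molecules, that is 5.5 kcal/mol higher, in electronic energy in the gas phase. The whole step carries a reaction energy of -59.7 kcal/mol at ωB97X-D/6-311+G(d,p)//B3LYP-D3(BJ)/def2-SVP in the gas phase, in electronic energy, between the separate, relaxed molecules of the two sides.

One level remains, ωB97X-D/def2-TZVP. On those geometries I get a 19.1 kcal/mol barrier at ωB97X-D/def2-TZVP//B3LYP-D3(BJ)/def2-SVP in the gas phase, in electronic energy, above the separated molecules. For the whole step I note a reaction energy of -58.1 kcal/mol at ωB97X-D/def2-TZVP//B3LYP-D3(BJ)/def2-SVP in the gas phase, in electronic energy, between the separate, relaxed molecules of the two sides. With B3LYP-D3(BJ)/def2-SVP as the reference, ωB97X-D/def2-TZVP//B3LYP-D3(BJ)/def2-SVP gives a barrier, counted from the separated molecules, that is 7.0 kcal/mol higher, in electronic energy in the gas phase.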